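`COC[C:5](COC)=[C:9]=O.C[C:7]#[CH:3]>>COC[C:5]1(COC)[C:9](=O)[C:7](C)=[CH:3]1`

`O=[C:9]=[C:5](Br)Br.C[C:7]#[CH:3]>>C[C:7]1=[CH:3][C:5](Br)(Br)[C:9]1=O`

Each of the two reactions drawn here, read from left to right, is a [2+2] cycloaddition of a ketene with an alkyne to a cyclobutenone.

Both reactions use the same alkyne, propyne, and the same reacting unit on the other partner: a ketene in which C5 is double-bonded to C9 and C9 is double-bonded to oxygen. In propyne, C7 carries the methyl group, C3 carries the hydrogen, and a triple bond joins them. The bond changes are shared by the methoxymethyl member and the bromo member. C5-C3 forms and C9-C7 forms, joining the two molecules at both ends. C5-C9 drops to a single bond, and C7-C3 goes from a triple bond as drawn to a double bond. No bond breaks outright, and the oxygen stays on C9 as a carbonyl.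

What differs is what C5 carries. In the methoxymethyl member, C5 bears two methoxymethyl groups, each attached through its methylene carbon. In the bromo member, C5 bears two bromine atoms, each bonded directly to it. The changed group therefore sits on C5, an atom that gains a bond in the reaction.

The products are four-membered rings, with C5, C9, C7 and C3 in ring order. C9 is the ring ketone. C7 keeps the methyl group and is double-bonded to C3, which keeps its hydrogen. C5 holds on to its two groups and has no hydrogen.

The barriers are given in electronic energy, all of them at B3LYP-D3(BJ)/def2-SVP; no structure is optimised anew in the solvent model: the geometries are the gas-phase ones; either member's barrier starts from the separated molecules; which barrier is the lower is said only for gaps over 1.0 kcal/mol.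

The methoxymethyl member comes to a barrier of 25.9 kcal/mol in the gas phase, the bromo member to one of 16.8 kcal/mol; the gap is 9.1 kcal/mol, and the lower barrier is the bromo member's.

In a conductor-like polarizable continuum model of toluene the calculation gives 25.1 kcal/mol for the methoxymethyl member and 15.2 kcal/mol for the bromo member, a gap of 9.9 kcal/mol with the bromo member as the lower.

The barriers move by -0.8 kcal/mol for the methoxymethyl member and by -1.6 kcal/mol for the bromo member between the gas phase and the conductor-like model of toluene; the gap between the two, counted as the bromo member's barrier less the methoxymethyl member's, changes from -9.1 kcal/mol to -9.9 kcal/mol, by 0.8 kcal/mol.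

Taking the counted pairs of the class together, 60 pairs of 53 reactions, a gap moves by 0.3 kcal/mol in the median where a barrier moves by 0.9 kcal/mol (sizes alone), and by 0.8 kcal/mol or less in eight pairs of ten; 50 of the pairs have a gap that is called in the gas phase: in the conductor-like model of toluene the order is kept in 49 of these, turned round in none and too close to call in 1; this pair is among those counted.

As for a further pair of this class, the estimate of the gap in the conductor-like model of toluene is the gap in the gas phase, to within 0.8 kcal/mol in eight cases of ten; the barriers themselves move at least twice as far: 0.9 kcal/mol in the median against 0.3 kcal/mol; the 0.8 kcal/mol comes from the spread of the gaps' moves and says nothing of the error of the continuum model.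

Here the gap moves by 0.8 kcal/mol, which is within the allowance of 0.8 kcal/mol; the order of the two holds, with the bromo member the lower in the gas phase as in the conductor-like model of toluene.

How often such an estimate holds was counted on some computed cases of the class; for further cases it may hold less often.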